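`O=[C:3](O)[NH:8][CH2:5][O:2]O`

Let us put the bonds on the board. C3-O2 forms. N8-C3 breaks, and C5-O2 breaks. The fourth one, C5-N8, rises to a double bond. The starting molecule is `O=[C:3](O)[NH:8][CH2:5][O:2]O`. In it the nitrogen N8 carries the carboxyl carbon C3 on one side and the methylene carbon C5 on the other, and C5 carries the hydroperoxide oxygen O2. What comes out is the imine `[NH:8]=[CH2:5]` and the peroxy acid `O=[C:3](O)[O:2]O`. So O2, with its hydroxyl group still attached, leaves the methylene carbon and ends on the carboxyl carbon, while the nitrogen lets go of that same carbon and keeps C5.

We trace the atoms that take part: C3, N8, C5, O2, and back to C3. At the transition state the reacting atoms form a ring of four atoms.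

What do we want to know? How high is the barrier for such an exchange? Where on the path does the transition state lie? And of the two bonds that break, which goes first, or do they go together?

Before we write any number, two conventions. For the energies, the level is B3LYP-D3(BJ)/def2-SVP in the gas phase and the energies are given in electronic energy, unless something else is named; a barrier is counted from the minimum at the reactant end of the path. For the bonds, by bond order is meant the Wiberg bond order in the IAO basis.

Now we walk the path from the reactant end. The thing to look at near the start of the stretch is the distance between O2 and the carboxyl carbon across the ring, set beside the two bonds that are drawn in the reactant. The calculation finds that at 1% of the stretch of the path in which the bonds change the electronic energy at B3LYP-D3(BJ)/def2-SVP in the gas phase is 17.4 kcal/mol above the minimum at the reactant end of the path, with C3-O2 at 2.33 Å (bond order 0.03), N8-C3 at 1.41 Å (1.04), C5-O2 at 1.49 Å (0.91).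

Next we ask about the top. How much does the exchange cost? The path's own summit gives a barrier of 69.5 kcal/mol in electronic energy above the minimum at the reactant end of the path at B3LYP-D3(BJ)/def2-SVP in the gas phase. On the same geometries, the second level yields a barrier of 69.9 kcal/mol in electronic energy above the minimum at the reactant end of the path at ωB97M-V/def2-TZVP//B3LYP-D3(BJ)/def2-SVP in the gas phase.

Where is this summit on our scale? In the computed path, the transition state lies at 44% of the stretch of the path in which the bonds change. And what is the state of the two breaking bonds at that place? There, C5-O2 is further along than N8-C3 at the transition state.

We move on past the top, toward the product end. Here we look at the same three contacts again: whether O2 still has anything to do with the methylene carbon, what the new link to C3 is like, and what is left between the nitrogen and the carboxyl carbon. The optimised path shows that at 76% of the stretch of the path in which the bonds change the electronic energy at B3LYP-D3(BJ)/def2-SVP in the gas phase is 50.4 kcal/mol above the minimum at the reactant end of the path, with C3-O2 at 1.45 Å (bond order 0.85), N8-C3 at 1.78 Å (0.44), C5-O2 at 2.64 Å (0.01).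

That leaves the question of sequence for the two bonds that break. Each has its own midpoint on the scale: C5-O2 is half changed at 34% of the stretch of the path in which the bonds change, and N8-C3 is half changed at 63% of that stretch. As for the sequence itself, along the path C5-O2 changes before N8-C3.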